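Which number is meant by the barrier of the step `CS(=O)(=O)[N:5]=[N+:1]=[N-:2].COC[C:4]#[CH:6]>>COC[c:4]1[n:2][n:1][n:5](S(C)(=O)=O)[cH:6]1`, and how high is it?

Two bonds have to be made, N5-C6 and N2-C4, and none breaks. N5 is the azide nitrogen that carries the sulfonyl group, and it bonds to C6, the terminal alkyne carbon with its hydrogen. N2 is the outer end of the azide, and it bonds to C4, the alkyne carbon that carries the methoxymethyl group. The product as drawn holds a five-membered ring of three nitrogens and two carbons. The step drawn here, read from left to right, is a 1,3-dipolar cycloaddition of an azide to an alkyne.

Three questions are open. How high does the path climb from the two separated molecules to the saddle point? How far does that figure move from one kind of energy to the next, for one and the same saddle point? And where does the step end?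

Every number needs its convention: here the level is ωB97M-V/def2-TZVP//B3LYP-D3(BJ)/def2-SVP in the gas phase, energies are told in electronic energy and a barrier is measured from the separated molecules, save where something else is named. The calculation finds an 18.5 kcal/mol barrier above the separated molecules, in electronic energy at ωB97M-V/def2-TZVP//B3LYP-D3(BJ)/def2-SVP in the gas phase for this saddle point.

The structure stays the same from here on, and only the kind of energy changes. Zero-point energy is the vibrational energy that every molecule retains in its lowest quantum state. With this term, the saddle point has a 19.2 kcal/mol barrier above the separated molecules, in electronic energy with zero-point energy at ωB97M-V/def2-TZVP//B3LYP-D3(BJ)/def2-SVP in the gas phase. Going from electronic energy to electronic energy with zero-point energy at B3LYP-D3(BJ)/def2-SVP in the gas phase moves the barrier, counted from the separated molecules, by 0.7 kcal/mol: the two values count as about the same.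

Enthalpy is the next kind, and the saddle point carries an 18.9 kcal/mol barrier above the separated molecules, in enthalpy at ωB97M-V/def2-TZVP//B3LYP-D3(BJ)/def2-SVP in the gas phase. Going from electronic energy to enthalpy at B3LYP-D3(BJ)/def2-SVP in the gas phase moves the barrier, counted from the separated molecules, by 0.4 kcal/mol: the two values count as about the same.

Free energy comes next, and the harmonic treatment gives a 31.4 kcal/mol barrier above the separated molecules, in free energy (harmonic, 1 atm) at ωB97M-V/def2-TZVP//B3LYP-D3(BJ)/def2-SVP in the gas phase. Going from electronic energy to free energy (harmonic, 1 atm) at B3LYP-D3(BJ)/def2-SVP in the gas phase raises the barrier, counted from the separated molecules, by 12.9 kcal/mol.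

The low modes are the next choice. Treating them after Grimme gives a 32.3 kcal/mol barrier above the separated molecules, in free energy (low modes after Grimme, 1 atm) at ωB97M-V/def2-TZVP//B3LYP-D3(BJ)/def2-SVP in the gas phase. Going from electronic energy to free energy (low modes after Grimme, 1 atm) at B3LYP-D3(BJ)/def2-SVP in the gas phase raises the barrier, counted from the separated molecules, by 13.8 kcal/mol.

The standard state is the last choice on this path. The harmonic treatment then gives a 29.5 kcal/mol barrier above the separated molecules, in free energy (harmonic, 1 M) at ωB97M-V/def2-TZVP//B3LYP-D3(BJ)/def2-SVP in the gas phase. Going from electronic energy to free energy (harmonic, 1 M) at B3LYP-D3(BJ)/def2-SVP in the gas phase raises the barrier, counted from the separated molecules, by 11.0 kcal/mol. Treating the low modes after Grimme gives a 30.4 kcal/mol barrier above the separated molecules, in free energy (low modes after Grimme, 1 M) at ωB97M-V/def2-TZVP//B3LYP-D3(BJ)/def2-SVP in the gas phase. Going from electronic energy to free energy (low modes after Grimme, 1 M) at B3LYP-D3(BJ)/def2-SVP in the gas phase raises the barrier, counted from the separated molecules, by 11.9 kcal/mol.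

The end of the path remains. The step has a reaction energy of -60.9 kcal/mol between the minima at the two ends of the path, in electronic energy at ωB97M-V/def2-TZVP//B3LYP-D3(BJ)/def2-SVP in the gas phase. The step shows a reaction energy of -59.0 kcal/mol between the minima at the two ends of the path, in electronic energy at B3LYP-D3(BJ)/def2-SVP in the gas phase.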